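In `FC(F)(F)[C:3]1=[C:9](F)[C:2](=[O:6])[C:1](=[O:4])[O:7]1` a trifluoromethyl group sits on C3 and a fluorine atom on C9, the two carbons of the ring double bond. C3 also carries the ring oxygen O7, and C9 is bonded to C2, a ketone carbon bearing O6. C2 is bonded in turn to C1, which bears O4 and is bonded to O7, and this completes a five-membered ring of four carbons and one oxygen. C1 is thus the carbonyl carbon of a cyclic ester, and the two carbonyl groups stand on neighbouring ring atoms. The step as drawn is `FC(F)(F)[C:3]1=[C:9](F)[C:2](=[O:6])[C:1](=[O:4])[O:7]1>>[O+:4]#[C-:1].FC(F)(F)[C:3](=[O:7])[C:9](F)=[C:2]=[O:6]`. As drawn, from left to right, this step is a loss of carbon monoxide from a furan-2,3-dione to an alpha-oxoketene.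

Two bonds break: O7-C1, the ring bond between the ester oxygen and its carbonyl carbon, and C1-C2, the bond between the two carbonyl carbons. Both belong to C1, so the ring opens and C1 departs with O4 as its one partner. C1-O4 rises to a triple bond, drawn with a formal negative charge on C1 and a formal positive charge on O4, and this two-atom fragment is `[C-]#[O+]`. No bond is new between atoms that are unbonded in the ring; every other change on the drawn structures is one of order between atoms already joined. In the open chain `[O:6]=[C:2]=[C:9](F)[C:3](=[O:7])C(F)(F)F`, O7-C3 rises to a double bond, which makes C3 a ketone carbon. C9-C3 drops to a single bond. C2-C9 rises to a double bond, and C2 now bears two double bonds, one to C9 and one to O6, as the ketene carbon. The trifluoromethyl group stands on C3 and the fluorine atom on C9 on both sides of the arrow.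

Counted from the reactant at its lowest located minimum; in this class one molecule passes through the saddle point; all at B3LYP-D3(BJ)/def2-SVP in the gas phase, the geometries and harmonic frequencies too. The energy that vibrations keep at absolute zero, the zero-point energy, differs between starting point and saddle point: that difference is added. In electronic energy 28.5 kcal/mol, with zero-point energy 25.6 kcal/mol: this reaction's correction comes to -2.9 kcal/mol. 313 reactions of the class are counted: their median correction is -2.8 kcal/mol, and four of five run from -3.0 kcal/mol to -2.5 kcal/mol. What to try on a further reaction of the class: take off 2.8 kcal/mol, allow a margin of 0.3 kcal/mol; at least four cases in five stayed inside that. What the median correction gives here, 25.7 kcal/mol, misses the computed 25.6 kcal/mol by 0.1 kcal/mol: inside the margin.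

How often such an estimate holds was counted on some computed cases of the class; for further cases it may hold less often.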